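Look at the drawing: a methylene carbon stands between two nitrogens, each nitrogen bears a methyl group, and one of them also bears a formyl group: `C[NH:2][CH2:1][N:4](C)[CH:3]=O>>C[N:4]=[CH2:1].C[NH:2][CH:3]=O`. A carbon-nitrogen bond forms, two carbon-nitrogen bonds break and a carbon-nitrogen single bond becomes a double bond: this step and the other members of its class, steps that start from one molecule, taken from a public data set and computed anew, share this pattern of bonds. Membership goes by the changing bonds and by which of them share an atom, not by what else the molecule bears; the largest member has 10 non-hydrogen atoms.

The starting molecule is a formamide whose nitrogen, N4, bears a methyl group and the methylene carbon C1. C1 carries two hydrogens and links N4 to N2, a secondary amine nitrogen with one hydrogen and one methyl group. The formyl carbon C3 is bonded to N4 and carries one hydrogen and a double bond to oxygen. The chain runs N2, C1, N4, C3, so the formyl carbon is three bonds away from the amine nitrogen. The formyl group passes from N4 to N2: N2-C3 forms and N4-C3 breaks. C1-N2 breaks as well, and C1-N4 rises to a double bond. At the saddle point the reacting atoms C1, N2, C3 and N4 form a ring of four atoms. The molecule comes apart into two products. One is an imine, `[CH2:1]=[N:4]C`, with a new carbon-nitrogen double bond between C1 and N4. The other is a formamide, `C[NH:2][CH:3]=O`, in which N2 now bears the formyl group, its methyl group and its hydrogen.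

Geometries from B3LYP-D3(BJ)/def2-SVP; on them electronic energies in the gas phase, barriers from the minimum at the reactant end of the path. From B3LYP/def2-SVP to B3LYP-D3(BJ)/def2-SVP this step's barrier goes from 62.0 kcal/mol to 61.0 kcal/mol: by -1.0 kcal/mol. In its class, 162 steps computed alike, the same change comes to -0.7 kcal/mol in the median and to between -1.6 kcal/mol and +0.2 kcal/mol in eight of ten: this step lies inside that span. Here the allowance outweighs the class's median move, -0.7 kcal/mol; take the barrier at B3LYP/def2-SVP of a next step computed alike and add the median of its class; the barrier at B3LYP-D3(BJ)/def2-SVP should lie within 0.9 kcal/mol of that: of the steps counted, eight of ten or more bear that out. This step's own barriers, 62.0 kcal/mol at B3LYP/def2-SVP and 61.0 kcal/mol at B3LYP-D3(BJ)/def2-SVP, differ by 1.0 kcal/mol; once the median is added the distance is 0.3 kcal/mol (the sum: 61.3 kcal/mol): within the allowance. This step is one of the 162 steps counted.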